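How high does the barrier stand when a carbonyl group turns on a ring nitrogen? The case is this molecule: `C1C(C[CH2:5][N:4]([C:3]([O:2]C)=[O:1])[CH2:6]1)Oc1c(C)c(Oc2cc(ccc2)/C=C2/C(NC(S2)=O)=O)ncn1`. The moving part is C3-N4, the bond from the nitrogen of a piperidine ring to a carbonyl carbon that carries O1 and the methoxy oxygen O2. The motion is a turn around the bond from carbon to nitrogen of a carbamate. The ring atoms C5 and C6 are both bonded to N4, and at the ring position opposite N4 an ether oxygen leads to a pyrimidine. That pyrimidine carries a methyl group and, through a further oxygen, a benzene ring bearing a thiazolidinedione attached by a carbon-carbon double bond. The side of O1 is held by C6 in the form it leaves and by C5 in the form it reaches. C6 and C5 are alike in the drawing, so any gap between the ends comes from the shape of the rest. Structures and energies were taken from OrbMol v2, a neural network potential.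

Shown only the drawing and the motion, the forecaster reasoned first from the nitrogen. The lone pair on N4 was taken to be delocalised into the carbonyl, which kept N4 nearly flat and gave C3-N4 partial double character, and turning the group out of that overlap was held to account for almost all of the barrier. A carbamate was expected to pay less than an amide, as the methoxy oxygen O2 donates into the same carbonyl, competes with N4 and partly compensates at the saddle. The aryloxy pyrimidine at the far ring position, probably equatorial, was given almost no influence, and with C5 and C6 equivalent the ends were expected to be nearly equal in energy. Mild strain between the ring methylene groups and O1 or O2 in the planar form, relieved at the saddle, was thought to lower the barrier only slightly, and the isolated molecule's lack of surroundings to favour the more polar planar form was thought to trim it a little further. At the saddle N4 was pictured as pyramidal, with its lone pair in the carbonyl plane. The axis was then expected to stretch almost to a single bond while C3-O1 shortened slightly.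

The potential approximates ωB97M-V with def2-TZVPD. The energies come first. Counting starts at the starting minimum, with gas-phase electronic energy. The path crosses a saddle point 13.3 kcal/mol above the start. The path began from a single initial conformer. The guess for the barrier, 15.5 kcal/mol, turned out 2.2 kcal/mol too high. The end lies at -0.2 kcal/mol against the start, which counts as level. Just one of the two ways over the top was computed.

The torsions trace the course of the turn. At the saddle point the torsion O1-C3-N4-C5 comes to 61°; it is about 180° in the form it leaves and about 10° in the form it reaches. The torsion O1-C3-N4-C6 reads -61° at the saddle, against about 0° in the form it leaves and about 170° in the form it reaches. At the transition state C6 and C5 straddle the carbonyl plane and lean toward O1. In the form it leaves the sum of the three bond angles at N4 is 360°, at the saddle point about 330°, in the form it reaches 357°. The remaining bonds at C3 complete the picture. C3-O1 reads 1.20 Å in the transition structure, against 1.21 Å in the form it leaves and 1.21 Å in the form it reaches. C3-O2 stands at 1.33 Å in the transition structure, against 1.35 Å in the form it leaves and 1.35 Å in the form it reaches. The axis itself comes last. C3-N4 is 1.36 Å in the form it leaves, 1.42 Å at the transition state and 1.36 Å in the form it reaches. For the axis at the transition state the guess came to 1.44 Å, 0.02 Å too long.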